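`Fc1c(F)c(F)c(S[C:8]([O:5][CH2:1][CH:6]=[CH2:9])=[S:7])c(F)c1F`

In this step S7-C9 forms and O5-C1 breaks: `Fc1c(F)c(F)c(S[C:8]([O:5][CH2:1][CH:6]=[CH2:9])=[S:7])c(F)c1F>>Fc1c(F)c(F)c(S[C:8](=[O:5])[S:7][CH2:9][CH:6]=[CH2:1])c(F)c1F`. The step drawn here, read from left to right, is a [3,3] rearrangement of an O-allylic thiono compound to the S-allylic thiolo compound, drawn as one step. The molecule on the left, `[CH2:9]=[CH:6][CH2:1][O:5][C:8](=[S:7])Sc1c(F)c(F)c(F)c(F)c1F`, is a dithiocarbonate that holds an allyl group through oxygen O5 and a pentafluorophenyl ring through a sulfur atom. The molecule on the right, `[CH2:1]=[CH:6][CH2:9][S:7][C:8](=[O:5])Sc1c(F)c(F)c(F)c(F)c1F`, is a dithiocarbonate with the same two groups, both now held through sulfur, and its central carbon C8 is a carbonyl carbon. On the left, the saturated end of the allyl chain is C1 and the terminal alkene carbon is C9. On the right, those roles are exchanged: C9 is the saturated end and C1 is the terminal alkene carbon. The new bond S7-C9 ties the chain to the sulfur that was the thiocarbonyl sulfur, and the lost bond O5-C1 releases the chain from oxygen. Around C8, C8-O5 rises to a double bond and S7-C8 drops to a single bond. In the chain, C1-C6 rises to a double bond and C6-C9 drops to a single bond. C8 also bears the sulfur of the pentafluorophenyl group, whose ring carries five fluorines. C1 and C9 are plain methylene ends with no substituent. The calculation has O5, C1, C6, C9, S7 and C8 in a ring of six atoms at the saddle point, a chair. A reaction energy here is the product side's energy less the reactant side's, taken between the reactant and the product, each at its lowest located minimum; energies, geometries and harmonic frequencies alike come from B3LYP-D3(BJ)/def2-SVP, gas phase; in this class one molecule becomes another. The correction of this step is -0.8 kcal/mol: its reaction energy is -13.1 kcal/mol in electronic energy and -13.9 kcal/mol with zero-point energy. Zero-point energy is what vibrations hold even at absolute zero; the number of molecules stays the same, so no free motion is traded for vibration: the correction comes from vibrations that have grown stiffer or softer. Across all classes, over 14,077 computed steps in which one molecule becomes another (none larger than 26 non-hydrogen atoms), around a median of 0.0 kcal/mol, four in five of the corrections lie from -0.9 kcal/mol to +1.8 kcal/mol; where no class is known, nothing is added to the electronic reaction energy; keep a margin of 1.8 kcal/mol. -0.8 kcal/mol is the median correction of 344 counted steps of this one class; four in five of them lie from -1.0 kcal/mol to -0.7 kcal/mol; the step told here stands inside that range. Knowing the class sharpens the estimate: take 0.8 kcal/mol off the electronic reaction energy of a further step to reach the one with zero-point energy, margin 0.2 kcal/mol, as far as that range reaches from the median; what the margin covers is the correction's spread, not the error of a reaction energy. On this step the coarser rule adds nothing: -13.1 kcal/mol against -13.9 kcal/mol computed, 0.8 kcal/mol apart, inside the coarser rule's margin of 1.8 kcal/mol. The class's rule on this step: -13.1 kcal/mol less 0.8 kcal/mol gives -13.9 kcal/mol, which is the computed value to the tenth; the nearer estimate is the class's.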